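A: How high is the barrier for this copper step?

B: We get there through the drawing of this copper hydride complex: `[CuH:1]<-1(<-[CH2:2]=[CH:4]1CCn1c2ncnc(SCc3ccccc3)c2cn1)<-[C]1N(c2c(C)cc(cc2C)C)C=CN1c1c(C)cc(cc1C)C>>[Cu:1]([CH2:2][CH2:4]CCn1ncc2c(ncnc12)SCc1ccccc1)<-[C]1N(c2c(C)cc(C)cc2C)C=CN1c1c(cc(cc1C)C)C`

A: What kind of step is it?

B: The drawing shows an insertion of an alkene into a copper-hydrogen bond that leaves copper on the end carbon.

A: What sits on the metal?

B: Cu1 holds H1 and, side-on, the alkene C2-C4. C2 is a terminal methylene group, and C4 carries a chain that ends on a ring nitrogen of a fused, nitrogen-rich ring system. A sulfur on that ring system bears a benzyl group. The ligands on Cu1 at the start include a dimesityl imidazolylidene carbene.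

A: Which atoms move?

B: By the drawing, C4-H1 forms, and Cu1-H1 and Cu1-C4 break. In the drawn end, Cu1 holds C2 and the carbene carbon, and the former H1 sits on C4 within a saturated chain.

A: Which method do we have here?

B: The source of both geometries and energies is OrbMol v2, which is a neural network potential; it was trained to reproduce ωB97M-V/def2-TZVPD, and geometries and energies carry a correction from a small network, which learned at that level from related steps but from none that leave copper on the end carbon.

A: Did the calculation pick the way the hydrogen adds?

B: The direction of addition was fixed by the drawing and not found by the calculation, and the direction with Cu1 on C4 is not covered here.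

A: Was any other group of the molecule tried?

B: No other reactive group of the molecule was tried.

A: And which spin state applies?

B: The complex was computed as a singlet at all three points.

A: Then take me through the shape, beginning with the copper contacts.

B: At the start Cu1-H1 is 1.57 Å, at the saddle point 1.62 Å. Cu1-C4 moves from 2.03 Å at the start to 2.02 Å at the saddle point, and C4-C2 is 1.38 Å at the start and 1.45 Å at the transition state.

A: And the forming bond?

B: C4-H1 stands at 1.59 Å at the saddle point.

A: What are the lengths at the end?

B: Bond lengths at the end are not given, as too few were checked.

A: Back to my first question, then. What are the energies?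

B: Values are gas-phase electronic energy, counted from the starting minimum. The step has an activation barrier of 14.6 kcal/mol. The path was traced from one starting conformer.

A: And beyond the saddle point?

B: The end lies 23.4 kcal/mol below the start, which leaves a return barrier of 38.0 kcal/mol.

A: Does the moving hydrogen touch these figures?

B: Zero-point energy is missing from the electronic energies, and a hydrogen moves in this step.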